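In `[CH:3]#[N+:6][S-:8].CC(=O)c1ccc([C:5]#[CH:1])cc1>>CC(=O)c1ccc(-[c:5]2[s:8][n:6][cH:3][cH:1]2)cc1` two bonds have to be made, C3-C1 and S8-C5, and neither partner has a bond that has to break outright. The other changes are changes of order: C3-N6 and C1-C5 are each drawn as triple bonds on the left, and each stands as a bond of a ring on the right.

Take the partners one at a time. `[CH:3]#[N+:6][S-:8]` is a chain of three heavy atoms, C3, N6 and S8, in that sequence. C3 carries one hydrogen and is triple-bonded to N6, N6 bears a formal positive charge, and S8 bears a formal negative charge and is held to the nitrogen by a single bond. The two ends of this chain, C3 and S8, are the atoms that take up new partners. `CC(=O)c1ccc([C:5]#[CH:1])cc1` offers a carbon-carbon triple bond, C1-C5, attached to a benzene ring. C1 is the terminal carbon and bears one hydrogen, and C5 is joined to the ring. The acetyl group stands para to the alkyne, and it holds none of the labelled atoms.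

The labels fix the pairing of the ends: C3 goes to the terminal C1, and S8 goes to C5, the carbon that bears the aryl group. Both ends of one partner meet both ends of the other, so a ring closes. Count round it in `CC(=O)c1ccc(-[c:5]2[cH:1][cH:3][n:6][s:8]2)cc1`: C5, S8, N6, C3, C1 and back to C5, which makes five atoms, with sulfur and nitrogen as neighbours. The aryl group stays on C5, and C1 and C3 each keep their one hydrogen. No hydrogen moves. The formal charges of the left side are gone from the drawn product.

What does it cost to reach that ring? Each number in a solvent rests on single points at the gas-phase geometries, in electronic energy at B3LYP-D3(BJ)/def2-SVP, and is set against the gas phase; the barrier is counted from the complex of the two partners; up to 0.5 kcal/mol counts as about the same. The calculation arrives at a barrier of 13.2 kcal/mol in the gas phase. The conductor-like model raises the barrier by 0.4 kcal/mol in acetonitrile and raises it by 0.2 kcal/mol in toluene: both count as about the same as in the gas phase. SMD lowers the barrier by 0.1 kcal/mol in acetonitrile and lowers it by 0.4 kcal/mol in toluene: both count as about the same as in the gas phase. Between the conductor-like model and SMD the barrier differs most for toluene: by 0.6 kcal/mol, SMD's being the lower. Charges are IAO charges. The labelled atoms are C3, N6 and S8 in one partner and C1 and C5 in the other; C3-C1 and S8-C5 form, and C3-N6 and C1-C5 change from triple bonds to bonds of the ring. The labelled atoms bear about as much charge, whatever its sign, at the transition state as at the reactant end of the path. Of every 100 steps computed alike whose labelled atoms bear about as much charge, signs aside, at the transition state, acetonitrile in the conductor-like model lowers the barrier in 48, leaves it about the same in 35 and raises it in 17: this step is one of the 35 with about the same barrier; in SMD acetonitrile leaves this step's barrier about the same.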